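A: The forecaster thought first of what the ring would give up. We start from `C[c:6]1[nH][nH:1][c:7](=[O:9])[c:2]1C`, a five-membered ring with two adjacent nitrogens and a carbonyl carbon, and we end at `C[C:2](=[C:7]=[O:9])[C:6]1(C)N[NH:1]1`. N1-C7 breaks and N1-C6 forms, so N1 ends in a three-membered ring with the other nitrogen and C6. The reacting atoms N1, C6, C2 and C7 make a ring of four atoms at the saddle point.

B: And what did the forecaster make of the product?

A: The forecaster judged every feature of the product to be costly. It reasoned that the delocalization of the five-membered ring would be lost. It thought that a small saturated ring holding two nitrogens should be expensive to build. It reasoned that a cumulated unit on C2, C7 and O9 would be a poor exchange for an amide-like carbonyl. The methyl groups on C2 and C6 were expected to leave the argument as it stood.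

B: How did that lead to a barrier?

A: The forecaster argued that a rearrangement of this depth would have no driving force, and it expected a high barrier on those grounds. It reasoned that the product should lie high above the reactant, so the transition state should look like the product. The forecaster pictured N1 bridging between C6 and C7 and expected it to sit closer to C6. It expected N1-C7 to be stretched while still holding on.

B: Then the geometry. Where does N1 stand at the saddle point?

A: The calculation gives N1-C6 at 1.96 Å and N1-C7 at 2.49 Å at the transition state. For reference, the ends of the path show an N1-C7 distance of 1.41 Å at the reactant end of the path and an N1-C6 distance of 1.45 Å at the product end of the path.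

B: Lengths are one view. What do the bond orders say?

A: A word on terms: by bond order is meant the Wiberg bond order in the IAO basis, by charge the IAO charge, at B3LYP-D3(BJ)/def2-SVP. The calculation gives a bond order of 0.50 for N1-C6 at the transition state and a bond order of 0.14 for N1-C7. Counted as progress, N1-C7 has made 87% of its change in bond order, whereas N1-C6 has made 48% of its change in bond order.

B: Does the carbon-oxygen end respond at that point?

A: The calculation finds a bond order of 1.56 for C7-C2 and a bond order of 2.02 for C7-O9. As for the course of events, along the path N1-C7 changes before N1-C6, and the path has a single stage.

B: What about the charge on the migrating nitrogen?

A: The calculation puts N1 with a charge of -0.27 e at the reactant end of the path and then N1 with a charge of -0.52 e at the transition state.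

B: Now the energies. Under which convention?

A: Here what follows is electronic energy at M06-2X/def2-TZVP on geometries from B3LYP-D3(BJ)/def2-SVP in the gas phase wherever nothing else is named, with each barrier counted from the minimum at the reactant end of the path. The calculation gives a barrier of 95.1 kcal/mol in electronic energy above the minimum at the reactant end of the path at M06-2X/def2-TZVP//B3LYP-D3(BJ)/def2-SVP in the gas phase. For the two minima it gives a reaction energy of 49.4 kcal/mol in electronic energy between the minima at the two ends of the path at M06-2X/def2-TZVP//B3LYP-D3(BJ)/def2-SVP in the gas phase.

B: Then take the guesses one at a time. The height?

A: On the height, the blind forecast of 65.0 kcal/mol for the barrier in electronic energy above the minimum at the reactant end of the path at M06-2X/def2-TZVP//B3LYP-D3(BJ)/def2-SVP in the gas phase came out 30.1 kcal/mol too low.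

B: The position of the saddle point?

A: On that point, the blind forecast that the transition state would be late holds: the saddle point is late.

B: And the two distances?

A: For the new bond, the blind forecast of 1.75 Å for N1-C6 at the transition state came out 0.21 Å too short. For the old one, the forecast of 1.95 Å for N1-C7 came out 0.54 Å too short.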